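`[CH:9]1([CH2:7][CH2:3][C:2]([F:6])([CH2:1][CH2:5]1)[F:4])[C:8](Nc1c[nH]nc1C(N[C@H]1CC[C@H](OC)CC1)=O)=O`

Start with the rings, strung together by amides: a methoxycyclohexane at one end, a pyrazole in the middle and a difluorocyclohexane at the other end. An amide nitrogen on the methoxycyclohexane leads to a carbonyl on the pyrazole, and the adjacent pyrazole carbon carries another amide nitrogen, whose carbonyl C8 sits on C9 of the fluorinated ring.

`[CH:9]1([CH2:7][CH2:3][C:2]([F:6])([CH2:1][CH2:5]1)[F:4])[C:8](Nc1c[nH]nc1C(N[C@H]1CC[C@H](OC)CC1)=O)=O`

The moving part is the ring C9-C5-C1-C2-C3-C7, with F4 and F6 both on C2, opposite C9. What happens to that ring? No bond forms or breaks: this is a cyclohexane ring moving out of its chair. What does the path connect? From the chair the ring passes to a twist-boat. Behind both geometries and energies stands OrbMol v2 (a neural network potential). How do the groups stand at the outset? C8 on C9 is axial, F4 on C2 is equatorial and F6 on C2 is axial in the starting chair. The path starts from this chair, which need not be the lower one.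

The forecaster began from the parent cyclohexane, with its climb to a half-chair-like crest and its twist-boat lying partway up, and then adjusted for what the drawing added. The forecaster judged this start to be the less favourable chair, with the carbonyl C8 axial on C9 and pressing on axial hydrogens across the ring, and reasoned that leaving it released that strain and brought both crest and twist-boat down relative to the start. In the twist-boat, the forecaster thought, C8 could take a roughly isoclinal position and avoid most of the crowding. The carbon C2 with its fluorines seemed to open its ring angle a little and soften the torsions around it, and as fluorine is small the eclipsing there looked somewhat cheaper, though polar carbon-fluorine bonds passing their neighbours gave a little back, for a small net reduction. With C9 and C2 opposite each other, the forecaster also pictured a boat-like shape bringing the amide hydrogen or carbonyl toward F4, where a weak contact and better dipole alignment might add slight stabilisation, even though the geometry was not ideal. The pyrazole and the methoxycyclohexane were left to ride along, and the forecaster settled on a barrier and an end point each a little below those of the parent ring.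

Now turn to the calculation. The zero is the starting form, in gas-phase electronic energy. The path crosses a saddle point 9.6 kcal/mol above the start. One starting conformer stands behind the barrier. And where does the path end? Counted from the start, the final form is 4.4 kcal/mol higher. That leaves 5.2 kcal/mol for the reverse step. How does the ring pucker along the way? The total pucker of the ring is 0.54 Å in the chair, 0.57 Å in the transition state and 0.78 Å in the twist-boat. The potential imitates ωB97M-V with def2-TZVPD.

How did the forecast do? On the barrier the forecaster named 9.3 kcal/mol, which is 0.3 kcal/mol too low. For the end minus the start the guess, 4.4 kcal/mol, equals what was computed. This is the first leg of a ring inversion; the way on to the other chair was not computed.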